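`CC(C)C[C:1]#[C:6][CH2:4][N+:7](C)(C)[O-:3]`

The bond to be made is C1-O3 and the bond to be broken is C4-N7, in `CC(C)C[C:1]#[C:6][CH2:4][N+:7](C)(C)[O-:3]>>CC(C)C[C:1](=[C:6]=[CH2:4])[O:3][N:7](C)C`. The step drawn here, read from left to right, is a [2,3] shift of propargylamine N-oxides to O-allenyl hydroxylamines.

What is the starting molecule? It is a propargylamine N-oxide. N7 carries a formal positive charge and two methyl groups, and O3, bonded to N7, carries a formal negative charge. C4 is a methylene group that links N7 to the alkyne carbon C6, and C6 is triple-bonded to C1. C1 bears an isobutyl group.

What does the product look like? It is an O-allenyl hydroxylamine with no formal charges. O3 stands between C1 and N7, and N7 has three single bonds. C1, C6 and C4 make up the allene, with C6 in the middle and C4 as its methylene end.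

What becomes of the carbon chain? C6-C4 rises to a double bond. C1-C6 is drawn triple on the left and double on the right. C1, the new point of attachment, lies two bonds from C4, the carbon that held N7.

Every barrier is taken from the reactant at its lowest located minimum; the barriers told here are electronic energies, all at B3LYP-D3(BJ)/def2-SVP; every structure stays as optimised in the gas phase; a solvent model changes the energy alone. The barrier of this step is 18.5 kcal/mol in a conductor-like polarizable continuum model of acetonitrile, 16.7 kcal/mol in the SMD (solvation model based on density) continuum model of acetonitrile, and the shift is -1.8 kcal/mol. Taking the 36 counted steps of the class together, the same change of model shifts the barrier by -1.1 kcal/mol in the median, and by -1.7 kcal/mol to -0.8 kcal/mol in eight of ten; this step belongs to those counted and lies below that span. With a further step of the class in view, to get the barrier in the SMD model of acetonitrile, take 1.1 kcal/mol off the one in the conductor-like model of acetonitrile; the margin that goes with the estimate is 0.6 kcal/mol, the span's greatest distance from the median; such a margin leaves each model's own error aside; with 0.6 kcal/mol of margin on 1.1 kcal/mol, eight cases of ten share the sign of the shift, while its size runs from -1.7 kcal/mol to -0.8 kcal/mol: which way is settled, how far is not. Worked through for this step, 18.5 kcal/mol less 1.1 kcal/mol equals 17.4 kcal/mol, and the calculation in the SMD model of acetonitrile has 16.7 kcal/mol, and that leaves 0.7 kcal/mol, outside the margin; had nothing been taken off, 1.8 kcal/mol would lie between the two. On the same geometries the more reliable ωB97M-V/def2-TZVP puts this step's gas-phase barrier 10.2 kcal/mol higher than B3LYP-D3(BJ)/def2-SVP does.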